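Start with the groups on the reacting atoms, as drawn: `Cc1ccc([N+:3]([BH-:4](C)C)=[CH2:1])cc1>>Cc1ccc([N:3]([B:4](C)C)[CH3:1])cc1`. As drawn, from left to right, this step is a hydride shift from boron to carbon in the Lewis adduct of a borane and an imine. The step starts from the Lewis adduct of the borane and the imine, and the B-N bond stays; the saddle point and the path are computed here for that adduct alone, in the gas phase. What stands on the left? One molecule, and B4 in it carries two methyl groups and the hydrogen H4. C1 is a methylene end with two hydrogens of its own, joined to N3 by a double bond. The ring on N3 is a benzene ring, with a methyl group para to the nitrogen. Where do the formal charges sit? N3 has a positive one and B4 a negative one, and the molecule as a whole is neutral. What stands on the right? Again one molecule, this time with no formal charge on any atom. C1 is now a methyl group on N3, with three hydrogens, and H4 is one of them. B4 has no hydrogen left, and you count three neighbours around it, where the left side has four. Which bonds are new and which are gone? H4-C1 is the one new bond on the product side. B4-H4 is the one bond lost. C1-N3 drops to a single bond. How many atoms lie between the boron and the carbon that you are watching? One: B4 and C1 are both bonded to N3, and that single atom separates the boron that holds H4 on the left from the carbon that holds it on the right. The geometries, the harmonic frequencies and the energies all come from one level, B3LYP-D3(BJ)/def2-SVP in the gas phase; throughout this class one molecule becomes another; each reaction energy is the difference between the reactant and the product, each at its lowest located minimum: what the product side has, less what the reactant side has. This step's reaction energy: -36.7 kcal/mol in electronic energy, -35.7 kcal/mol with zero-point energy; the correction is +1.0 kcal/mol. Every vibration keeps some energy even at absolute zero, its zero-point energy; no molecule is gained or lost here, so the correction reflects stiffer or softer vibrations, not more or fewer of them. Taking every class together, over 14,077 computed steps in which one molecule becomes another, none larger than 26 non-hydrogen atoms, the median of the corrections is 0.0 kcal/mol and four in five fall between -0.9 kcal/mol and +1.8 kcal/mol; where no class is known, nothing is added to the electronic reaction energy; keep a margin of 1.8 kcal/mol. Within the class, over 90 counted steps, the correction has its median at +1.8 kcal/mol; +1.1 kcal/mol to +2.8 kcal/mol holds four of five; this step's own correction lies under that range. The finer rule puts the reaction energy with zero-point energy of a further step of the class at its electronic reaction energy plus 1.8 kcal/mol, margin 1.0 kcal/mol, as far as that range reaches from the median; what the margin covers is the correction's spread, not the error of a reaction energy. Here the rule by the count of molecules leaves -36.7 kcal/mol as it stands, and the calculation gives -35.7 kcal/mol: a gap of 1.0 kcal/mol, inside that rule's margin of 1.8 kcal/mol. By the class's rule the estimate is -36.7 kcal/mol plus 1.8 kcal/mol, or -34.9 kcal/mol: a gap of 0.8 kcal/mol to the computed -35.7 kcal/mol, inside that rule's margin of 1.0 kcal/mol; of the two the class's rule lands nearer; a step beyond the end of the class's range that lies nearer the median can still lie inside the class's margin, which is that range's longer side.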